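Drawn as `CC(C)(C)[N+:4](=[CH2:1])[O-:2].FC(F)(F)OC[C:9]#[CH:8]>>CC(C)(C)[N:4]1[CH2:1][CH:8]=[C:9](COC(F)(F)F)[O:2]1`, the trifluoromethoxy case joins a nitrone and a terminal alkyne, and the difluoromethyl case, `CC(C)(C)[N+:4](=[CH2:1])[O-:2].FC(F)C[C:9]#[CH:8]>>CC(C)(C)[N:4]1[CH2:1][CH:8]=[C:9](CC(F)F)[O:2]1`, differs from it in one group. On the nitrone, `[CH2:1]=[N+:4]([O-:2])C(C)(C)C`, N4 carries a tert-butyl group, C1 is a bare methylene end, and O2 bears the formal negative charge. On the alkyne, C8 carries a hydrogen and C9 carries a methylene. The varied group hangs from that methylene, trifluoromethoxy in one member and difluoromethyl in the other. The change therefore stands on no atom that gains a bond, but on a neighbour of one. Two bonds form, C1-C8 and O2-C9, and C1-N4 drops to a single bond while C8-C9 drops to a double bond. Each product is a five-membered ring of C1, C8, C9, O2 and N4.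

The forecaster reasoned that neither group is conjugated with the triple bond and that both would act by induction through one saturated carbon. It reasoned that the trifluoromethoxy group would withdraw somewhat more strongly and should shave a small amount off the barrier. The forecaster argued that the polarized carbon-hydrogen bond of the difluoromethyl group might offer a weak stabilizing contact to O2. The forecaster concluded that these two small effects would nearly cancel and that the two barriers would come out the same, with a residual gap of no confident sign.

Here the level is ωB97M-V/def2-TZVP//B3LYP-D3(BJ)/def2-SVP in the gas phase, energies are told in electronic energy and a barrier is measured from the separated molecules, save where something else is named. The blind forecast that the two barriers would come out about the same does not hold: the barrier in electronic energy above the separated molecules at ωB97M-V/def2-TZVP//B3LYP-D3(BJ)/def2-SVP in the gas phase for the difluoromethyl member, 10.8 kcal/mol, is higher than that for the trifluoromethoxy member, 8.6 kcal/mol. On the size of the gap, the blind forecast of 0.5 kcal/mol for the gap between the two barriers in electronic energy above the separated molecules at ωB97M-V/def2-TZVP//B3LYP-D3(BJ)/def2-SVP in the gas phase came out 1.7 kcal/mol too small. In the direct comparison, the barrier in electronic energy above the separated molecules at ωB97M-V/def2-TZVP//B3LYP-D3(BJ)/def2-SVP in the gas phase of the trifluoromethoxy member lies 2.2 kcal/mol below that of the difluoromethyl member.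

Each member's transition state comes next. By bond order is meant the Wiberg bond order in the IAO basis, by charge the IAO charge, at B3LYP-D3(BJ)/def2-SVP. The varied group hangs from the methylene on C9. The new bond at that carbon is O2-C9, and the next to ask about is C1-C8, at the terminal carbon. Set side by side, the two members are about the same in the C1-C8 distance, the O2-C9 distance, the charge on C1, the charge on O2, the charge on C8 and the charge on C9, all at the transition state. As for the position on the path, the transition state is early in both members. Where the step ends, the reaction energy in electronic energy between the separate, relaxed molecules of the two sides at ωB97M-V/def2-TZVP//B3LYP-D3(BJ)/def2-SVP in the gas phase for the difluoromethyl member, -52.4 kcal/mol, and that for the trifluoromethoxy member, -53.0 kcal/mol, are about the same. Finally, the barrier in electronic energy above the separated molecules at B3LYP-D3(BJ)/def2-SVP in the gas phase for the difluoromethyl member, 4.1 kcal/mol, and that for the trifluoromethoxy member, 3.7 kcal/mol, are about the same.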